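`COc1cc[c:6](-[c:9]2[n:4][o:3][c:5](=O)[o:1]2)cc1>>COc1cc[c:6]([N:4]=[C:9]=[O:1])cc1.O=[C:5]=[O:3]`

`O=[N+]([O-])c1ccc[c:6](-[c:9]2[n:4][o:3][c:5](=O)[o:1]2)c1>>O=[C:5]=[O:3].O=[N+]([O-])c1ccc[c:6]([N:4]=[C:9]=[O:1])c1`

The two reactions drawn here belong to one class: read from left to right, each is a loss of carbon dioxide from a dioxazolone to an isocyanate (the Lossen type).

The single change between the two structures is in the aryl group on C9: the 4-methoxyphenyl member carries a methoxy group on the ring carbon para to C6, and the 3-nitrophenyl member carries a nitro group on a ring carbon meta to C6. Each reactant is a dioxazolone, a five-membered ring that runs C9, N4, O3, C5, O1 and back to C9, with a double bond between C9 and N4 and an exocyclic carbonyl oxygen on C5. C6 is the aryl ring carbon bonded to C9. In both members one bond forms, C6-N4, and three break: C6-C9, N4-O3 and C5-O1. C9-O1 rises to a double bond, and O3-C5 rises to a double bond. Note for later, on where the change sits: C6 is itself a reacting atom, but the methoxy and nitro groups stand further off, on neither C6 nor a carbon next to it. The ring carbon bearing the nitro group is two bonds from C6, and the one bearing the methoxy group is three bonds from it. The products are the aryl isocyanate, with N4 on C6 and C9 between N4 and O1, and carbon dioxide, which is C5 with O3 and its carbonyl oxygen.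

Which barrier is the lower is said only for gaps over 1.0 kcal/mol; both members' barriers are counted from the reactant at its lowest located minimum; no structure is optimised anew for the other kind of energy: geometries and harmonic frequencies are those of B3LYP-D3(BJ)/def2-SVP; the level and the medium stay the same throughout: B3LYP-D3(BJ)/def2-SVP, in the gas phase; a free energy here means 298.15 K and an ideal gas at 1 atm for every molecule. In electronic energy the barrier is 41.5 kcal/mol for the 4-methoxyphenyl member and 42.4 kcal/mol for the 3-nitrophenyl member; with 0.9 kcal/mol between the two, the barriers are too close to call. In free energy the calculation gives 36.6 kcal/mol for the 4-methoxyphenyl member and 37.9 kcal/mol for the 3-nitrophenyl member; the 4-methoxyphenyl member's is the lower by 1.3 kcal/mol. The change from electronic energy to free energy moves the 4-methoxyphenyl member's barrier by -4.9 kcal/mol and the 3-nitrophenyl member's by -4.5 kcal/mol; the gap between the two, counted as the 3-nitrophenyl member's barrier less the 4-methoxyphenyl member's, changes from +0.9 kcal/mol to +1.3 kcal/mol, by 0.4 kcal/mol. With 269 pairs of 190 reactions of this class counted, the sizes of the moves have these medians: 4.3 kcal/mol for a barrier, 0.2 kcal/mol for a gap; for eight of ten gaps the move is 0.5 kcal/mol or less; among the 63 pairs with a called gap in electronic energy the order is the same in free energy for 36, the other way round for none and too close to call for 27; this pair is one of those counted. Should a further pair of this class come up, the estimate of the gap in free energy is the gap in electronic energy, to within 0.5 kcal/mol in eight cases of ten; a barrier by itself moves by 4.3 kcal/mol in the median, at least twice as far as a gap (0.2 kcal/mol); what is counted is what the change of the kind of energy does to a pair's gap, not the error of the harmonic treatment. For this pair the gap's move is 0.4 kcal/mol: within the 0.5 kcal/mol that covers eight cases of ten; too close to call in electronic energy, the pair's order is called in free energy: the 4-methoxyphenyl member has the lower barrier.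

How often such an estimate holds was counted on some computed cases of the class; for further cases it may hold less often.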